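How far does the barrier of this reaction differ from one level of theory to another?

Let us take it slowly, starting from the step as drawn: `Cl[C:4]1=[CH:5]C[CH:6]=[CH:8]1.N#Cc1cccc([CH:2]=[O:7])c1>>N#Cc1cccc([C@@H:2]2[C@H:6]3C[C@H:5]([C:4](Cl)=[CH:8]3)[O:7]2)c1`. Two bonds have to be made, C6-C2 and C5-O7, and no bond has to break. Look at the five-membered ring of the chlorinated partner. It holds the double bonds C4-C5 and C6-C8, with the chlorine on C4 and a methylene group bridging C5 and C6. The aldehyde group of the other partner, on the benzene ring that also carries the cyano group, brings C2 and O7. In the product, C2 is bonded to C6 and O7 is bonded to C5. C4-C5 drops to a single bond, C6-C8 drops to a single bond and C2-O7 drops to a single bond, while C8-C4 rises to a double bond.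

The step drawn here, read from left to right, is a hetero-Diels-Alder reaction of a diene with a heterodienophile.

The saddle point and the minima on both sides were optimised at B3LYP-D3(BJ)/def2-SVP. At that saddle point the reacting atoms C2, O7, C5, C4, C8 and C6 form a ring of six atoms, and its shape is endo. Every other level in this answer is a single point on those geometries. That leaves two open questions. What does each change of level do to the barrier? And what values do the barrier and the reaction energy take at each level?

Let us take the changes before the values. For what comes next, unless the sentence names something else, read every energy as electronic energy at B3LYP-D3(BJ)/def2-SVP in the gas phase and every barrier as measured from the separated molecules. The first stop is the dispersion term. At B3LYP-D3(BJ)/def2-SVP, in electronic energy, the D3(BJ) dispersion term lowers the barrier, counted from the separated molecules, by 9.3 kcal/mol. Next comes a change of basis set: in electronic energy in the gas phase, the change from B3LYP-D3(BJ)/def2-SVP to B3LYP-D3(BJ)/6-31G(d)//B3LYP-D3(BJ)/def2-SVP moves the barrier, counted from the separated molecules, by 0.6 kcal/mol: the two values count as about the same. The last stop is a change of functional: in electronic energy in the gas phase, the change from B3LYP-D3(BJ)/def2-SVP to ωB97X-D/def2-SVP//B3LYP-D3(BJ)/def2-SVP raises the barrier, counted from the separated molecules, by 2.8 kcal/mol.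

So how high is the barrier itself at each stop? On the geometries optimised at B3LYP-D3(BJ)/def2-SVP, the saddle point's and those of the minima on both sides, the barrier in electronic energy above the separated molecules in the gas phase comes to 15.9 kcal/mol at B3LYP-D3(BJ)/def2-SVP, 25.2 kcal/mol at B3LYP/def2-SVP, 15.3 kcal/mol at B3LYP-D3(BJ)/6-31G(d) and 18.7 kcal/mol at ωB97X-D/def2-SVP.

Now the reaction energy, taken in the same order of levels. We begin with a reaction energy that comes to -8.8 kcal/mol between the separate, relaxed molecules of the two sides, in electronic energy at B3LYP-D3(BJ)/def2-SVP in the gas phase. Beside it stands a reaction energy that comes to 0.1 kcal/mol between the separate, relaxed molecules of the two sides, in electronic energy at B3LYP/def2-SVP//B3LYP-D3(BJ)/def2-SVP in the gas phase. The change of basis set brings a reaction energy that comes to -9.4 kcal/mol between the separate, relaxed molecules of the two sides, in electronic energy at B3LYP-D3(BJ)/6-31G(d)//B3LYP-D3(BJ)/def2-SVP in the gas phase. The change of functional brings a reaction energy that comes to -13.8 kcal/mol between the separate, relaxed molecules of the two sides, in electronic energy at ωB97X-D/def2-SVP//B3LYP-D3(BJ)/def2-SVP in the gas phase.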